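A: How high is the barrier of this step, and how far does the number differ from one level of theory to the next?

B: Let's begin with the drawing. `CC(C)C/[C:5](C)=[S+:3]/[O-:1].CC(=O)[C:7]#[CH:2]>>CC(=O)[C:7]1=[CH:2][O:1][S:3][C@@:5]1(C)CC(C)C` On the left, C5 carries a methyl group and an isobutyl group and is doubly bonded to S3, which bears the positive charge, while O1 on S3 bears the negative charge. In the second molecule, C7 carries the acetyl group and C2, at the other end of the triple bond, carries a hydrogen. The step drawn here, read from left to right, is a 1,3-dipolar cycloaddition of a sulfine (a thiocarbonyl oxide) to an alkyne. Two bonds form, C5-C7 and O1-C2. C5-S3 drops to a single bond, and C7-C2, triple on the left, is drawn double on the right. The product as drawn holds a five-membered ring of C5, C7, C2, O1 and S3.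

At the saddle point the reacting atoms form a ring of five atoms. That saddle point and the minima on both sides were optimised at B3LYP-D3(BJ)/def2-SVP, and every other level here is a single point on those geometries.

So how high is the saddle point, and what does the whole step come to? Unless something else is named, an energy here is an electronic energy at B3LYP-D3(BJ)/def2-SVP in the gas phase, and a barrier is counted from the separated molecules. The calculation gives a 4.4 kcal/mol barrier in electronic energy above the separated molecules at B3LYP-D3(BJ)/def2-SVP in the gas phase. For the whole step, it has a reaction energy of -67.2 kcal/mol in electronic energy between the separate, relaxed molecules of the two sides at B3LYP-D3(BJ)/def2-SVP in the gas phase.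

What does B3LYP-D3(BJ)/6-31G(d) make of those geometries? This single point yields a 4.7 kcal/mol barrier in electronic energy above the separated molecules at B3LYP-D3(BJ)/6-31G(d)//B3LYP-D3(BJ)/def2-SVP in the gas phase. The whole step comes to a reaction energy of -65.5 kcal/mol in electronic energy between the separate, relaxed molecules of the two sides at B3LYP-D3(BJ)/6-31G(d)//B3LYP-D3(BJ)/def2-SVP in the gas phase. In electronic energy in the gas phase, the change from B3LYP-D3(BJ)/def2-SVP to B3LYP-D3(BJ)/6-31G(d)//B3LYP-D3(BJ)/def2-SVP moves the barrier, counted from the separated molecules, by 0.3 kcal/mol, which counts as about the same.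

What does B3LYP-D3(BJ)/def2-TZVP make of them? Here the step has a 14.4 kcal/mol barrier in electronic energy above the separated molecules at B3LYP-D3(BJ)/def2-TZVP//B3LYP-D3(BJ)/def2-SVP in the gas phase. Its two sides are separated by a reaction energy of -47.3 kcal/mol in electronic energy between the separate, relaxed molecules of the two sides at B3LYP-D3(BJ)/def2-TZVP//B3LYP-D3(BJ)/def2-SVP in the gas phase. In electronic energy in the gas phase, the change from B3LYP-D3(BJ)/def2-SVP to B3LYP-D3(BJ)/def2-TZVP//B3LYP-D3(BJ)/def2-SVP raises the barrier, counted from the separated molecules, by 10.0 kcal/mol.

And what about PBE0-D3(BJ)/def2-TZVP? This single point yields a 12.5 kcal/mol barrier in electronic energy above the separated molecules at PBE0-D3(BJ)/def2-TZVP//B3LYP-D3(BJ)/def2-SVP in the gas phase. For the whole step there is a reaction energy of -55.8 kcal/mol in electronic energy between the separate, relaxed molecules of the two sides at PBE0-D3(BJ)/def2-TZVP//B3LYP-D3(BJ)/def2-SVP in the gas phase. In electronic energy in the gas phase, the change from B3LYP-D3(BJ)/def2-SVP to PBE0-D3(BJ)/def2-TZVP//B3LYP-D3(BJ)/def2-SVP raises the barrier, counted from the separated molecules, by 8.2 kcal/mol.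

What comes out at ωB97X-D/6-311+G(d,p)? Next comes a 13.7 kcal/mol barrier in electronic energy above the separated molecules at ωB97X-D/6-311+G(d,p)//B3LYP-D3(BJ)/def2-SVP in the gas phase. The whole step comes to a reaction energy of -60.9 kcal/mol in electronic energy between the separate, relaxed molecules of the two sides at ωB97X-D/6-311+G(d,p)//B3LYP-D3(BJ)/def2-SVP in the gas phase. In electronic energy in the gas phase, the change from B3LYP-D3(BJ)/def2-SVP to ωB97X-D/6-311+G(d,p)//B3LYP-D3(BJ)/def2-SVP raises the barrier, counted from the separated molecules, by 9.3 kcal/mol.

And what remains for ωB97M-V/def2-TZVP? The saddle point now stands at a 17.1 kcal/mol barrier in electronic energy above the separated molecules at ωB97M-V/def2-TZVP//B3LYP-D3(BJ)/def2-SVP in the gas phase. Its two sides are separated by a reaction energy of -53.8 kcal/mol in electronic energy between the separate, relaxed molecules of the two sides at ωB97M-V/def2-TZVP//B3LYP-D3(BJ)/def2-SVP in the gas phase. In electronic energy in the gas phase, the change from B3LYP-D3(BJ)/def2-SVP to ωB97M-V/def2-TZVP//B3LYP-D3(BJ)/def2-SVP raises the barrier, counted from the separated molecules, by 12.7 kcal/mol.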